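`N#Cc1ccc([CH2:4]/[CH:7]=[CH:3]\[CH:2]=[CH:5]/[CH:10]=[CH2:1])cc1>>N#Cc1ccc(/[CH:4]=[CH:7]/[CH:3]=[CH:2]\[CH:5]=[CH:10]/[CH3:1])cc1`

`NC(=O)[CH2:4]/[CH:7]=[CH:3]\[CH:2]=[CH:5]/[CH:10]=[CH2:1]>>NC(=O)/[CH:4]=[CH:7]/[CH:3]=[CH:2]\[CH:5]=[CH:10]/[CH3:1]`

The pair shown is made of two reactions of a single class: from left to right as drawn, a [1,7]-sigmatropic hydrogen shift each time.

Note to self, shared by the 4-cyanophenyl member and the carbamoyl member: an open chain of seven carbons, running C4, C7, C3, C2, C5, C10, C1, with one group at the C4 end and a named hydrogen, the former H4. Left-hand side of each reaction: C4 is a saturated carbon carrying H4, a second hydrogen and the group, and the chain is a triene ending in a methylene at C1. Right-hand side: C1 is a methyl carbon carrying the former H4, and C4 is an alkene carbon with one hydrogen and the group, again in a triene. Bond changes, the same in both: H4-C1 is a new bond, and H4-C4 is lost. C4-C7, C3-C2 and C5-C10 are single on the left-hand side and double on the right-hand side. C7-C3, C2-C5 and C10-C1 are double on the left-hand side and single on the right-hand side.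

The one changed group sits directly on C4 on both sides, on an atom whose bonds change. In the 4-cyanophenyl member, a benzene ring is joined to C4 through one ring carbon, and the cyano group stands further off, on the ring carbon opposite. In the carbamoyl member, C4 is joined to a carbonyl carbon that bears the oxygen and an amino group.

Structures are not part of the comparison: reactants and products are those optimised at B3LYP-D3(BJ)/def2-SVP for both levels; both reaction energies are defined alike: the difference between the reactant and the product, each at its lowest located minimum, with the left-hand side subtracted; lower means more negative or less positive, and a lower member is named only where the two differ by more than 1.0 kcal/mol; neither the kind of energy nor the medium changes: each number is an electronic reaction energy in the gas phase.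

At B3LYP/def2-SVP the reaction energy of the 4-cyanophenyl member is -9.0 kcal/mol and that of the carbamoyl member -6.4 kcal/mol; the 4-cyanophenyl member's reaction energy is the lower of the two, by 2.6 kcal/mol.

The 4-cyanophenyl member's reaction energy at B3LYP-D3(BJ)/def2-SVP amounts to -8.0 kcal/mol, the carbamoyl member's to -5.1 kcal/mol, so that the 4-cyanophenyl member lies 2.9 kcal/mol lower.

Subtracting the 4-cyanophenyl member's reaction energy from the carbamoyl member's gives the energy of a formal exchange: the carbamoyl member's reaction forwards, the 4-cyanophenyl member's backwards.

On going from B3LYP/def2-SVP to B3LYP-D3(BJ)/def2-SVP the reaction energy of the 4-cyanophenyl member shifts by +1.0 kcal/mol, the one of the carbamoyl member by +1.3 kcal/mol; with its sign, the difference is +2.6 kcal/mol before and +2.9 kcal/mol after the change, 0.3 kcal/mol apart.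

From 66 reactions of this class 164 pairs were formed and counted: the median shift of a reaction energy is 1.1 kcal/mol in size, the median change of a difference 0.3 kcal/mol; eight in ten differences change by 0.7 kcal/mol or less; a lower member is named at B3LYP/def2-SVP in 92 pairs; at B3LYP-D3(BJ)/def2-SVP that member stays lower in 82, gives way in none, and the call is too close in 10; this pair is part of that count.

Looking ahead to the next pair of this class, estimate the difference at B3LYP-D3(BJ)/def2-SVP by the one at B3LYP/def2-SVP; eight times out of ten the two lie within 0.7 kcal/mol; in 82 of the 92 ranked pairs the lower member stays the same; single reaction energies are shifted at least twice as much, 1.1 kcal/mol against 0.3 kcal/mol in the median; the 0.7 kcal/mol reflects how the differences scatter, not how accurate either level is.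

Held against that rule, this pair's difference changes by 0.3 kcal/mol, within the rule's 0.7 kcal/mol; and the 4-cyanophenyl member keeps the lower reaction energy from B3LYP/def2-SVP to B3LYP-D3(BJ)/def2-SVP.

How often such an estimate holds was counted on some computed cases of the class; for further cases it may hold less often.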